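The groups on the reacting atoms come straight off the drawing: `CC(C)Oc1ccc(-[c:7]2[n:8][s:1][c:9](=O)[o:2]2)s1>>CC(C)Oc1ccc([C:7]#[N+:8][S-:1])s1.O=[C:9]=[O:2]`. C7 bears a thiophene ring, joined through the thiophene carbon beside the thiophene sulfur. The carbon on the other side of that sulfur bears an isopropoxy group, with its oxygen on the thiophene and its two methyl groups on the central carbon. C9 bears the carbonyl oxygen, which carries no label in the drawing and stays on C9 on both sides of the arrow. N8, S1 and O2 each have just their two ring neighbours. As drawn, from left to right, this step is a loss of carbon dioxide from a 1,3,4-oxathiazol-2-one to a nitrile sulfide.

The heterocycle on the left is a five-membered ring of two carbons, one nitrogen, one sulfur and one oxygen. Going round it, C7 is bonded to N8, N8 to S1, S1 to C9, C9 to O2, and O2 back to C7. Two bonds break: C7-O2 and S1-C9. Each of them ties one of the two ring carbons to a ring heteroatom, and with both gone the ring has come apart into two molecules. No new pair of atoms becomes bonded: every change here is a bond lost or a bond that changes its order.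

One of the two molecules is carbon dioxide, `O=[C:9]=[O:2]`, made of C9, O2 and the carbonyl oxygen. C9-O2 rises to a double bond. The other is the nitrile sulfide, `CC(C)Oc1ccc([C:7]#[N+:8][S-:1])s1`, in which C7, N8 and S1 stand in a chain on the thiophene. C7-N8 is drawn there as a triple bond, with a positive formal charge on N8 and a negative formal charge on S1. The thiophene ring and the isopropoxy group come through the step as drawn, still attached at C7.

As a synthetic chemist I read this as one ring opening at two bonds and handing off a small molecule. What I want from the calculation is how far those two bonds have come at the top of the path, and where this thiophene substrate stands among the other members of its class.

At B3LYP-D3(BJ)/def2-SVP in the gas phase: electronic energies, counted from the minimum at the reactant end of the path; a bond's progress is the share made of its change in Wiberg bond order between the path's two ends. 33.1 kcal/mol up to the saddle point, +8.1 kcal/mol from end to end of the path. The saddle point in numbers: C7-O2 2.05 Å (bond order 0.27) and S1-C9 2.12 Å (bond order 0.58). At the saddle point the two breaking bonds have come 59% of their way on the mean; its class, 201 steps computed alike, has a median of 62%, with eight of ten from 61% to 63%: this step lies under the lower end of that span. Cut in two at their median reaction energy, +8.4 kcal/mol, these steps stand so: the less uphill half has its saddle points at a median of 62%, the other half at 62%: within a point of each other: in this class the two halves do not part; this step is of the less uphill half. Its class beside two others computed alike, in the order of their median reaction energies; each gives that median and the median of how far the bonds have come at the saddle points: a 1,3-dipolar cycloaddition of a nitrile imine to a nitrile, 47 steps: -78.0 kcal/mol, 17%; a gas-phase addition of the O-H bond of a single water or alcohol molecule across a carbonyl oxide, 45 steps: -31.3 kcal/mol, 27%; this step's class, 201 steps: +8.4 kcal/mol, 62%. Of every 100 steps of this step's class 100 have the bond in C7-O2's place further along at the saddle point, 0 the one in S1-C9's place, and in 0 the two are level or no call can be made; in this step C7-O2 is the further along. In this step's class the bonds have come within one point of the class's median in eight of ten or more of the steps: so much to allow for on a next step of the class. On the same geometries the more reliable ωB97M-V/def2-TZVP gives this step a barrier of 40.0 kcal/mol and a reaction energy of +17.7 kcal/mol. At ωB97M-V/def2-TZVP the median reaction energy for this step's class would be about +17 kcal/mol in place of +8.4 kcal/mol.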